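`C/[CH:3]=[C:4](O)\[C:8](N)=[CH:7]\N`

Which bonds have to be made and broken between C3, C4, C7 and C8? Take the reaction as drawn: `C/[CH:3]=[C:4](O)\[C:8](N)=[CH:7]\N>>C[CH:3]1[CH:7](N)[C:8](N)=[C:4]1O`.

A carbon-carbon bond forms, a carbon-carbon single bond becomes a double bond and two carbon-carbon double bonds become single bonds: this pattern the step shares with the other members of its class, steps that start from one molecule, all from a public data set, all recomputed at one level. The class takes in which changing bonds share an atom and leaves out all else in a structure; in size the members go up to 10 non-hydrogen atoms.

What do you have on the left? You have one open-chain diene. C3 and C4 share one double bond, C8 and C7 share the other, and a single bond joins C4 to C8. What sits on these four carbons? C3 bears a methyl group and a hydrogen, C4 a hydroxyl group, C8 an amino group, and C7 a second amino group and a hydrogen.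

Now take the bonds one at a time. The two ends of the diene meet: C7-C3 forms. C4-C3 drops to a single bond, and C8-C7 drops to a single bond. C4-C8 rises to a double bond. Which bond is lost outright? None is: the three bonds of the old chain only change their order. At the saddle point, C3, C4, C8 and C7 form a ring of four atoms.

What is new in the product? You now have a ring of four carbons. C4 and C8 are its alkene carbons, carrying the hydroxyl group and an amino group, and C3 and C7 are its saturated carbons, bearing the methyl group and the second amino group, with a hydrogen on each.

The two barriers are taken from the minimum at the reactant end of the path; one level serves throughout, B3LYP-D3(BJ)/def2-SVP in the gas phase, for geometries and harmonic frequencies too; in this class one molecule passes through the saddle point. The zero-point energy is the vibrational energy left at absolute zero; the saddle point's share less the starting point's is added to the electronic barrier. This step's barrier: 35.6 kcal/mol in electronic energy, 34.4 kcal/mol with zero-point energy; the correction is -1.2 kcal/mol. 344 of this class's steps give a median correction of -1.3 kcal/mol; their middle four fifths span -1.8 kcal/mol to -0.8 kcal/mol; the step told here lies inside that range. With 1.3 kcal/mol taken off, the electronic barrier met the barrier with zero-point energy within 0.5 kcal/mol in at least four of five counted steps; the same serves for a further step of the class. Checked on this step itself: 34.3 kcal/mol from the rule, 34.4 kcal/mol from the calculation, a distance of 0.1 kcal/mol, inside the margin.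

How often such an estimate holds was counted on some computed cases of the class; for further cases it may hold less often.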